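For this step a forecaster had the drawn reaction, the bonds that change, the level and the medium in hand, but no energy and no length from the calculation. The reaction as drawn is `COC(=O)[C:5]1=[C:3](c2ccc([N+](=O)[O-])cc2)[CH2:1][C:4](=[O:7])[CH2:9]1>>COC(=O)[C:5]([C:3](c1ccc([N+](=O)[O-])cc1)=[CH2:1])=[CH2:9].[C-:4]#[O+:7]`. The reactant holds a five-membered ring with one ketone group. C4 is the carbonyl carbon, bonded to O7, and it stands between the methylene carbons C1 and C9. C1 is joined to C3, which bears the nitrophenyl group. C9 is joined to C5, which bears the ester group. C3 and C5 are linked by the double bond of the ring. Two bonds break, C1-C4 and C9-C4, and C4 leaves with O7 as carbon monoxide. As drawn, C1-C3 and C5-C9 rise to double bonds, while C3-C5 drops to a single bond. The product is a diene with C1 and C9 as its terminal methylene carbons.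

The step drawn here, read from left to right, is a cheletropic loss of carbon monoxide from a cyclic ketone to a diene.

The forecaster reasoned that both bonds to C4 should break in the same motion, with no intermediate. It thought carbon monoxide an unusually stable fragment, but it reasoned that the step should still cost electronic energy. The forecaster argued that two strong carbon-carbon bonds would be partly broken before the new pi bonds and the added carbon-oxygen bonding were complete. It expected the nitrophenyl and ester groups to extend the conjugation of the new diene. The forecaster thought that this should ease the step only a little, since charge build-up should be small in a concerted motion. The forecaster inferred its barrier from these considerations. It reasoned that the motion should be nearly synchronous because C1 and C9 were chemically similar methylene carbons. The forecaster assumed that the aryl side would be slightly better at stabilising incipient allylic character, so C1-C4 should be marginally longer than C9-C4. It reasoned that the electronic energy should rise toward the products, so the transition state should lie on the late side.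

The first question for the calculation is how the bonds change along the path. Along the path the bonds change in one stage. The energies come next. Barriers are counted from the minimum at the reactant end of the path; unless something else is named they are given in electronic energy, in the gas phase, at ωB97M-V/def2-TZVP//B3LYP-D3(BJ)/def2-SVP. For the climb from the reactant, the calculation gives a 54.7 kcal/mol barrier in electronic energy above the minimum at the reactant end of the path at ωB97M-V/def2-TZVP//B3LYP-D3(BJ)/def2-SVP in the gas phase. The blind forecast of 45.0 kcal/mol for the barrier in electronic energy above the minimum at the reactant end of the path at ωB97M-V/def2-TZVP//B3LYP-D3(BJ)/def2-SVP in the gas phase was 9.7 kcal/mol too low. The balance of the whole step is a 23.0 kcal/mol reaction energy in electronic energy between the minima at the two ends of the path at ωB97M-V/def2-TZVP//B3LYP-D3(BJ)/def2-SVP in the gas phase.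

The geometry of the two breaking bonds comes after the energies. The path starts from C1-C4 measuring 1.53 Å at the reactant end of the path and C9-C4 measuring 1.53 Å. The optimised saddle point has C1-C4 measuring 2.19 Å at the transition state. The forecast of 2.22 Å for C1-C4 was 0.03 Å too long, which counts as a hit. The other breaking bond shows C9-C4 measuring 2.08 Å. The forecast of 2.17 Å for C9-C4 was 0.09 Å too long, which counts as a hit. C1-C4 at the transition state, 2.19 Å, is longer than C9-C4, 2.08 Å.

Lengths give one view of this structure, and its electronic bonding gives another. By bond order is meant the Wiberg bond order in the IAO basis, by charge the IAO charge, at B3LYP-D3(BJ)/def2-SVP. The two breaking bonds carry a C1-C4 bond order of 0.36 at the transition state and a C9-C4 bond order of 0.43. The carbon skeleton of the diene shows a C1-C3 bond order of 1.43, a C5-C9 bond order of 1.38 and a C3-C5 bond order of 1.32. Within the departing fragment stands a C4-O7 bond order of 2.28. C1-C4 stands at 63% of its change in bond order, and C9-C4 stands at 56% of its change in bond order. The two breaking bonds have made 59% of their change in bond order on average. On the position of the saddle point along the path, the blind forecast that the transition state would be late does not hold: this is a central transition state.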